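In `CO[C:2]1=[CH:8][CH:7]=[CH:4]C1.FC(F)(F)[CH:9]=[O:3]>>CO[C@@:2]12C[C@@H:4]([CH:7]=[CH:8]1)[O:3][C@@H:9]2C(F)(F)F` the bonds to be made are C2-C9 and C4-O3, and the double bonds to be given up are C2-C8, C7-C4 and C9-O3. As drawn, from left to right, this step is a hetero-Diels-Alder reaction of a diene with a heterodienophile. The diene is `CO[C:2]1=[CH:8][CH:7]=[CH:4]C1`, a methoxy-substituted cyclopentadiene: a five-membered ring of carbons in which C2-C8 and C7-C4 are the two double bonds, C8-C7 is the single bond between them, and an unlabelled methylene carbon links C4 back to C2. The methoxy group stands on C2, which carries no hydrogen, while C8, C7 and C4 carry one hydrogen each. The heterodienophile is `[O:3]=[CH:9]C(F)(F)F`, trifluoroacetaldehyde, with C9-O3 as its double bond. C9 bears one hydrogen and the trifluoromethyl group, and O3 bears nothing further. The ends of the diene are C2 and C4, and the ends of the heterodienophile are C9 and O3. C2-C9 forms between the carbon with the methoxy group and the carbon with the trifluoromethyl group; C4-O3 forms between the ring carbon with a hydrogen and the carbonyl oxygen. C8-C7 rises to a double bond, and C2-C8, C7-C4 and C9-O3 each drop to a single bond. The transition state of this step is exo, and at that saddle point the reacting atoms form a ring of six atoms. The product `CO[C@:2]12[CH:8]=[CH:7][C@H:4](C1)[O:3][C@@H:9]2C(F)(F)F` is bicyclic, with C2 and C4 as bridgeheads joined by three bridges: the methylene carbon, the new C8-C7 double bond, and the C9-O3 link. C2 now bears the methoxy group and C9, C4 bears a hydrogen and O3, and C9 keeps its hydrogen and trifluoromethyl group, so C2, C4 and C9 are stereocentres. Gas phase, electronic energies, barriers from the separated molecules; the geometries come from B3LYP-D3(BJ)/def2-SVP. This step's barrier is 16.8 kcal/mol at M06-2X/def2-TZVP and 16.4 kcal/mol at ωB97M-V/def2-TZVP: it moves by -0.4 kcal/mol. The 638 steps of its class computed alike show -0.2 kcal/mol in the median for that change, eight of ten between -1.2 kcal/mol and +0.8 kcal/mol: this step lies inside that span. Between M06-2X/def2-TZVP and ωB97M-V/def2-TZVP the class's median move is small, -0.2 kcal/mol: on a next step of this class computed alike it is the allowance that counts: 1.0 kcal/mol around the barrier at M06-2X/def2-TZVP with the median added, as in eight of ten or more of these steps. On this step itself 16.8 kcal/mol with the median added gives 16.6 kcal/mol, 0.2 kcal/mol from the 16.4 kcal/mol at ωB97M-V/def2-TZVP: within that allowance.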